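Two new bonds have to be made in `[CH2:1]=[O+:6][O-:3].O=C1CC[CH:8]=[C:9]1Br>>O=C1CC[C@@H:8]2[O:3][O:6][CH2:1][C@:9]12Br`, C1-C9 and O3-C8. C1-O6 drops to a single bond, and C9-C8 drops to a single bond as well. You can read all of this off the drawing: the dipole `C=[O+][O-]` adds across the ring alkene of `O=C1CCC=C1Br`.

Now the one change. Keep the dipole, keep the ring, and replace the bromine on C9 by a methoxy group, which gives `CO[C:9]1=[CH:8]CCC1=O`. Where does the group sit? Directly on C9, an atom that takes on one of the new bonds. Its neighbour C8 takes on the other. That leaves you three open questions. How high is the barrier in each member? How far has each new bond come at the transition state? Where on the reacting atoms does the charge differ?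

Energies need a convention: barriers are counted from the separated molecules; unless something else is named they are given in electronic energy, in the gas phase, at ωB97M-V/def2-TZVP//B3LYP-D3(BJ)/def2-SVP. What does the swap of the group do? From the bromo member to the methoxy member the barrier in electronic energy above the separated molecules at ωB97M-V/def2-TZVP//B3LYP-D3(BJ)/def2-SVP in the gas phase goes up by 2.3 kcal/mol, from -5.5 kcal/mol to -3.2 kcal/mol.

Now to the two transition states, with a note on terms: charges are IAO charges and bond orders are Wiberg bond orders in the IAO basis, at B3LYP-D3(BJ)/def2-SVP. Where on the path do they stand? The transition state is early in both members. The group stands on C9. The bond to ask about is C1-C9, with its partner O3-C8 beside it. How far have they come in the bromo member? The two forming bonds have made 19% of their change in bond order on average at the transition state of the bromo member, and at the transition state of the bromo member, O3-C8 and C1-C9 are about equally far along. And on the other side of the pair? The two forming bonds have made 24% of their change in bond order on average at the transition state of the methoxy member, and at the transition state of the methoxy member, O3-C8 and C1-C9 are about equally far along. How evenly do the two bonds change? The synchronicity at the transition state of the methoxy member, 0.96, is larger than that at the transition state of the bromo member, 0.88.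

Where does each path end? In the calculation, the reaction energy in electronic energy between the separate, relaxed molecules of the two sides at ωB97M-V/def2-TZVP//B3LYP-D3(BJ)/def2-SVP in the gas phase for the methoxy member, -63.2 kcal/mol, is higher than that for the bromo member, -67.2 kcal/mol. Take the two barriers once more, from the calculation behind the geometries: the barrier in electronic energy above the separated molecules at B3LYP-D3(BJ)/def2-SVP in the gas phase for the methoxy member, -6.7 kcal/mol, is higher than that for the bromo member, -8.4 kcal/mol.

Now the charges, atom by atom. Start at C9, the carbon that carries the group: the charge on C9 at the transition state of the methoxy member, 0.12 e, is more positive than that at the transition state of the bromo member, -0.17 e. Cross to the dipole, where O3 is the atom bound for C8: the charge on O3 at the transition state of the bromo member, -0.39 e, and that at the transition state of the methoxy member, -0.40 e, are about the same. What do you find on C8 itself, the other alkene carbon? The charge on C8 at the transition state of the bromo member, -0.03 e, is more positive than that at the transition state of the methoxy member, -0.09 e.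

Does the charge on C8 go along with the barrier in this pair?

In this pair the lower barrier in electronic energy above the separated molecules at ωB97M-V/def2-TZVP//B3LYP-D3(BJ)/def2-SVP in the gas phase goes with the less negative charge on C8 at the transition state.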